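What could the forecaster see, and what was hidden? It saw the two drawn structures, the list of changing bonds, the method and the medium. It saw no number from the calculation.

What do the structures show? The reactant is `C/[C:3]([C@H]1CO1)=[N:7]\[OH:9]` and the product is `C[C+:3]([C@H]1CO1)[NH:7][O-:9]`. In the reactant H9 sits on O9, and O9 is bonded to N7. In the product the former H9 sits on N7, and O9 carries a formal negative charge while C3 is drawn with a formal positive charge. Between the two pictures N7-H9 forms and O9-H9 breaks. The methyl group and the three-membered ether ring are drawn alike on both sides. At the saddle point the reacting atoms N7, O9 and H9 form a ring of three atoms.

How did the forecaster arrive at a barrier? The forecaster reasoned that so small a ring would bend the geometry around the nitrogen-oxygen bond sharply and would hold H9 off the axis of either lone pair. It reasoned that no second hydroxyl group and no solvent molecule could relay the hydrogen. A high barrier was therefore expected.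

How did it picture the transition state? The forecaster judged that the product would lie above the reactant in energy, so that the saddle point should look like the product. It expected the new bond to nitrogen to be somewhat stretched beyond its normal length, and it expected the bond to oxygen to be stretched further still.

What lengths does the calculation give? In the reactant it puts O9-H9 at 0.96 Å in the reactant as the data set optimised it, and on the other side it gives N7-H9 at 1.02 Å in the product as the data set optimised it. The saddle point shows lengths of 1.12 Å for N7-H9 and 1.28 Å for O9-H9 at the transition state. The vibrational analysis there gives a single imaginary frequency of 1973i cm-1.

How are bond orders and charges defined here? Throughout, charges are IAO charges and bond orders are Wiberg bond orders in the IAO basis, at B3LYP-D3(BJ)/def2-SVP on the data set's geometries.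

How far has each bond changed? The calculation gives an N7-H9 bond order of 0.54 at the transition state and an O9-H9 bond order of 0.28. On the share of each change: N7-H9 stands at 64% of its change in bond order, and O9-H9 stands at 72% of its change in bond order. As a mean, on average the two forming and breaking bonds stand at 68% of their change in bond order. The calculation also gives a synchronicity of 0.94 at the transition state, and for the bond to carbon it finds a C3-N7 bond order of 1.68 at the transition state.

Where does the charge sit? For oxygen the calculation gives O9 with a charge of -0.42 e in the reactant as the data set optimised it and O9 with a charge of -0.54 e at the transition state. For the hydrogen it gives H9 with a charge of 0.37 e in the reactant as the data set optimised it and H9 with a charge of 0.39 e at the transition state.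

How are the energies counted? In what comes next, barriers are counted from the reactant as the data set optimised it; unless something else is named they are given in electronic energy, in the gas phase, at ωB97X-D3/def2-TZVP. The energies at ωB97X-D3/def2-TZVP are those of the data set of Grambow, Pattanaik and Green; the set checked that the motion of the imaginary mode fits the bonds that change and reports no path followed down from the saddle point; bond orders, charges and any energy named at B3LYP-D3(BJ)/def2-SVP are ours, on the data set's geometries.

How high is the saddle point? The calculation gives a barrier of 56.2 kcal/mol in electronic energy at ωB97X-D3/def2-TZVP in the gas phase (above the reactant as the data set optimised it). Between the two sides it gives a reaction energy of 10.1 kcal/mol in electronic energy at ωB97X-D3/def2-TZVP in the gas phase (between the two sides as the data set optimised them). For the way back it gives a 46.2 kcal/mol reverse barrier in electronic energy at ωB97X-D3/def2-TZVP in the gas phase (above the product as the data set optimised it).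

What became of the energy guess? On the barrier, the blind forecast of 52.0 kcal/mol for the barrier in electronic energy at ωB97X-D3/def2-TZVP in the gas phase (above the reactant as the data set optimised it) came out 4.2 kcal/mol too low.

And the position of the saddle point? Here the blind forecast that the transition state would be late holds: this is a late transition state.

And the two lengths? For the bond to nitrogen, the blind forecast of 1.22 Å for N7-H9 at the transition state came out 0.10 Å too long, which counts as a hit. For the bond to oxygen, the forecast of 1.33 Å for O9-H9 came out 0.05 Å too long, which counts as a hit.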